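`FC(F)(F)[C:5]#[N+:7][O-:3].O=C1CCC[CH:8]=[C:2]1Cl>>O=C1CCC[C@H:8]2[O:3][N:7]=[C:5](C(F)(F)F)[C@@:2]12Cl`

`C[C:5]#[N+:7][O-:3].O=C1CCC[CH:8]=[C:2]1Cl>>C[C:5]1=[N:7][O:3][C@H:8]2CCCC(=O)[C@@:2]12Cl`

Read from left to right, both reactions drawn here are of one class: each is a 1,3-dipolar cycloaddition of a nitrile oxide to an alkene.

The alkene partner is the same in both reactions: a six-membered ring ketone with a carbon-carbon double bond, C2-C8, joined directly to the carbonyl carbon. C2 is the alkene carbon bonded to that carbonyl, and it carries a chlorine; C8 carries one hydrogen and is bonded to a ring methylene. The two partners also join in the same way. Each nitrile oxide has a three-atom reacting unit, C5, N7 and O3, drawn with a triple bond C5-N7, a positive charge on N7 and a negative charge on O3. Two bonds form: C5-C2 and O3-C8. No bond breaks outright. C5-N7 drops to a double bond, and C2-C8 drops to a single bond. The formal charges are gone in the products.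

The one change is the group on C5: the trifluoromethyl member carries a trifluoromethyl group there, and the methyl member carries a methyl group. Either group sits directly on a reacting atom.

Each product has two rings: a new five-membered ring of O3, N7, C5, C2 and C8, fused to the six-membered ketone ring along C2-C8. C2 is now a ring-fusion carbon that bears the chlorine and stands beside the ketone. C8 is the other ring-fusion carbon, and it bears O3 and its hydrogen.

Gaps of 1.0 kcal/mol or less are left uncalled; the two barriers have the same kind of zero: the separated molecules; one set of geometries, from the gas phase, serves both media; every barrier below is an electronic energy at B3LYP-D3(BJ)/def2-SVP.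

In the gas phase one finds a barrier of 7.7 kcal/mol for the trifluoromethyl member and of 5.4 kcal/mol for the methyl member; the methyl member's is the lower by 2.3 kcal/mol.

The trifluoromethyl member's barrier stands at 9.0 kcal/mol and the methyl member's at 9.2 kcal/mol in a conductor-like polarizable continuum model of acetonitrile; the gap, 0.2 kcal/mol, is too close to call.

Going from the gas phase to the conductor-like model of acetonitrile, the barrier of the trifluoromethyl member moves by +1.3 kcal/mol, that of the methyl member by +3.8 kcal/mol; with its sign, as the methyl member's barrier less the trifluoromethyl member's, the gap reads -2.3 kcal/mol and then +0.2 kcal/mol: a move of 2.5 kcal/mol.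

Over 781 counted pairs, made of 884 reactions of this class, by size, the median move is 1.6 kcal/mol for a barrier and 0.3 kcal/mol for a gap, and eight gaps of ten move by 0.7 kcal/mol or less; the order that is called in the gas phase, in 445 pairs, stands in the conductor-like model of acetonitrile in 388, is turned round in 1 and is too close to call in 56; the count takes in this pair too.

When a further pair of the class is taken up, the gap in the conductor-like model of acetonitrile is usually found within 0.7 kcal/mol of the gap in the gas phase; the barriers themselves move at least twice as far: 1.6 kcal/mol in the median against 0.3 kcal/mol; these numbers leave aside how near the continuum model comes to the truth.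

Worked on this pair: a move of 2.5 kcal/mol, beyond the allowance of 0.7 kcal/mol; the methyl member has the lower barrier in the gas phase; in the conductor-like model of acetonitrile the two are too close to call.

How often such an estimate holds was counted on some computed cases of the class; for further cases it may hold less often.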